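The bonds to be made and broken, named by their atom labels, are read from the reaction as drawn, `[N-:8]=[N+:5]=[O:9].COC(=O)C1=CC(=O)[CH:4]=[CH:6]C1=O>>COC(=O)C1=CC(=O)[C@@H:4]2[N:8]=[N:5][O:9][C@@H:6]2C1=O`. As drawn, from left to right, this step is a 1,3-dipolar cycloaddition of nitrous oxide to an alkene. On the product side, O9-C6 and N8-C4 are new bonds. C6-C4 drops to a single bond, and O9-N5 drops to a single bond. One partner, `[N-:8]=[N+:5]=[O:9]`, is nitrous oxide, a chain of three atoms with N5 in the middle. N8 stands at one end and carries the formal negative charge, N5 carries the formal positive charge, and O9 stands at the other end. The other partner, `COC(=O)C1=CC(=O)[CH:4]=[CH:6]C1=O`, is a quinone: a six-membered carbon ring with two ketone groups opposite each other and a methyl ester on a ring carbon next to one of them. C4 and C6 are the two ring carbons of the double bond that carries no ester. Each bears one hydrogen and is bonded to a ketone carbon. The ketone carbon beside C6 is bonded to the ester-bearing carbon, and the ketone carbon beside C4 is bonded to a ring carbon that bears a hydrogen. The product, `COC(=O)C1=CC(=O)[C@@H:4]2[N:8]=[N:5][O:9][C@@H:6]2C1=O`, holds every atom of both partners. In it, N8, N5, O9, C6 and C4 make up a five-membered ring, fused to the six-membered carbon ring along C6-C4. The one double bond of the new ring lies between N8 and N5, and the drawing carries no formal charges. C4 and C6 are both drawn as stereocentres. The comparison is of electronic energies in the gas phase; each reaction energy is taken between the separate, relaxed molecules of the two sides; one set of geometries, optimised at B3LYP-D3(BJ)/def2-SVP, serves both levels. This step's reaction energy is 4.0 kcal/mol at B3LYP-D3(BJ)/def2-SVP and -1.7 kcal/mol at ωB97M-V/def2-TZVP: a shift of -5.7 kcal/mol; the two levels give the reaction energy opposite signs. In this class, with 152 steps counted, the shift has its median at -5.0 kcal/mol; -6.2 kcal/mol to -3.9 kcal/mol holds eight of ten; this step is among those counted and lies inside that span. As to a further step of the class, take 5.0 kcal/mol off the value at B3LYP-D3(BJ)/def2-SVP, and the result estimates its reaction energy at ωB97M-V/def2-TZVP, usually to within 1.2 kcal/mol (how far the span above reaches from its median); the margin tells how well the one level can stand in for the other in this class, not how accurate either is. For this step the rule yields 4.0 kcal/mol less 5.0 kcal/mol, that is -1.0 kcal/mol, against -1.7 kcal/mol at ωB97M-V/def2-TZVP; 0.7 kcal/mol apart, inside the margin.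

How often such an estimate holds was counted on some computed cases of the class; for further cases it may hold less often.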